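`C[C:4]1=[CH:9][CH:2]=[CH:8]C1.FC[CH:7]=[O:3]`

Two bonds have to be made here, C4-C7 and C8-O3, in the reaction `C[C:4]1=[CH:9][CH:2]=[CH:8]C1.FC[CH:7]=[O:3]>>C[C@@:4]12C[C@@H:8]([CH:2]=[CH:9]1)[O:3][C@H:7]2CF`. As drawn, from left to right, this step is a hetero-Diels-Alder reaction of a diene with a heterodienophile. Read the drawing atom by atom. C4 is the ring carbon that carries the methyl group of the five-membered ring, and C7 is the aldehyde carbon with the fluoromethyl group beside it. C4-C9 drops to a single bond, C2-C8 drops to a single bond, and C7-O3 drops to a single bond. C9-C2 rises to a double bond. The ring methylene stays where it is, between C4 and C8. In the product C4 and C8 are bridgeheads, linked by that methylene, by the carbons C9 and C2, and by the pair C7 and O3. In the calculation the reacting atoms form a ring of six atoms at the transition state, and that transition state is the endo one.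

A chemist planning this reaction asks for the barrier. How high is it, counted from where, and how far does the number move when the method changes?

For what comes next, unless the sentence names something else, read every energy as electronic energy at ωB97M-V/def2-TZVP on geometries from B3LYP-D3(BJ)/def2-SVP in the gas phase and every barrier as measured from the separated molecules. The calculation gives the two molecules a barrier that comes to 16.5 kcal/mol above the separated molecules, in electronic energy at ωB97M-V/def2-TZVP//B3LYP-D3(BJ)/def2-SVP in the gas phase.

Separated molecules are one starting point. The two partners also sit together in a complex at the reactant end of the path, a minimum of its own. Starting there, the pair faces a barrier that comes to 22.9 kcal/mol above the complex of the two partners, in electronic energy at ωB97M-V/def2-TZVP//B3LYP-D3(BJ)/def2-SVP in the gas phase. How far apart do the two zeros lie at the level of the geometries? Counted from the complex of the two partners the barrier in electronic energy at B3LYP-D3(BJ)/def2-SVP in the gas phase is 9.0 kcal/mol higher than counted from the separated molecules. One caution: in a basis of this size each partner borrows the other's basis functions once the two are close, which lowers the complex and the transition state by a few kcal/mol against the separated molecules (basis-set superposition).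

Now leave the structures alone and change the method that puts energies on them. One set of structures, the saddle point and the minima on both sides as optimised at B3LYP-D3(BJ)/def2-SVP, gives a barrier in electronic energy above the separated molecules in the gas phase of 12.0 kcal/mol at B3LYP-D3(BJ)/def2-SVP, 17.3 kcal/mol at ωB97X-D/6-311+G(d,p), 14.8 kcal/mol at ωB97X-D/def2-SVP and 16.5 kcal/mol at ωB97M-V/def2-TZVP. Two of these methods can be set directly against the one that made the geometries. With B3LYP-D3(BJ)/def2-SVP as the reference, ωB97X-D/def2-SVP//B3LYP-D3(BJ)/def2-SVP gives a barrier, counted from the separated molecules, that is 2.8 kcal/mol higher, in electronic energy in the gas phase, and with B3LYP-D3(BJ)/def2-SVP as the reference, ωB97X-D/6-311+G(d,p)//B3LYP-D3(BJ)/def2-SVP gives a barrier, counted from the separated molecules, that is 5.3 kcal/mol higher, in electronic energy in the gas phase.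

Where does the step lead? The bicyclic product `C[C@]12C=C[C@H](C1)O[C@H]2CF` stands at the end of the path. The step closes with a reaction energy of -8.3 kcal/mol between the minima at the two ends of the path, in electronic energy at ωB97M-V/def2-TZVP//B3LYP-D3(BJ)/def2-SVP in the gas phase. The step also shows a reaction energy of -4.1 kcal/mol between the minima at the two ends of the path, in electronic energy at B3LYP-D3(BJ)/def2-SVP in the gas phase.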